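The bonds to make in `C[C:5](C)=[N+:2]=[N-:1].C[C:3](C1CCC1)=[CH2:7]>>C[C:5]1(C)[N:2]=[N:1][CH2:7][C@@:3]1(C)C1CCC1` are C5-C3 and N1-C7, and the five-membered ring of the product closes with them. Along the way C3-C7 drops to a single bond, and C5-N2 drops to a single bond. Reading it as someone who wants that ring in a flask, I sort the atoms by where they come from: `C[C:5](C)=[N+:2]=[N-:1]` brings C5, N2 and N1, with two methyl groups on C5, and the alkene `[CH2:7]=[C:3](C)C1CCC1` brings C3 and C7, with C7 a bare methylene end. In the product, C3 is a ring carbon with four carbon neighbours.

Now the one change. In that alkene C3 carries a methyl group and a cyclobutyl group, joined directly through a ring carbon. In `C[C:5](C)=[N+:2]=[N-:1].COC(=O)C[C:3](C)=[CH2:7]>>COC(=O)C[C@:3]1(C)[C:5](C)(C)[N:2]=[N:1][CH2:7]1` the cyclobutyl group is replaced by a (methoxycarbonyl)methyl group, and the alkene is `[CH2:7]=[C:3](C)CC(=O)OC`. Its ester group sits one carbon away from C3, with a methylene between them. The varied group therefore stands on an atom that gains a bond in this step, and nothing else in the pair differs.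

What does that swap do to the barrier? How far has C5-C3 come at the transition state, and how does it compare with N1-C7 at the other end of the alkene? Do the charges on the reacting atoms shift? Where does the step end?

Start with the energies: unless something else is named, barriers are counted from the separated molecules and given in electronic energy, in the gas phase, at ωB97M-V/def2-TZVP//B3LYP-D3(BJ)/def2-SVP. For this pair, going from the (methoxycarbonyl)methyl member to the cyclobutyl member raises the barrier in electronic energy above the separated molecules at ωB97M-V/def2-TZVP//B3LYP-D3(BJ)/def2-SVP in the gas phase by 1.6 kcal/mol, from 16.3 kcal/mol to 17.9 kcal/mol.

Next, the two transition states, where the reacting atoms form a ring of five atoms in each member. Bond orders are Wiberg bond orders in the IAO basis and charges are IAO charges, at B3LYP-D3(BJ)/def2-SVP. The group stands on C3. The bond to look at next is C5-C3, set against N1-C7. At the transition state of the cyclobutyl member, N1-C7 and C5-C3 are about equally far along. For the other alkene, N1-C7 and C5-C3 are about equally far along at the transition state of the (methoxycarbonyl)methyl member.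

Lining up the bonds and the four carbon and nitrogen atoms at their ends, the two members are about the same in the share of its change in bond order that C5-C3 has made, the share of its change in bond order that N1-C7 has made, the charge on C5, the charge on N1, the charge on C3 and the charge on C7, all at the transition state. Where on the path do these saddle points sit? The transition state is early in both members.

That leaves the product end of the step, the finished ring. Here the reaction energy in electronic energy between the separate, relaxed molecules of the two sides at ωB97M-V/def2-TZVP//B3LYP-D3(BJ)/def2-SVP in the gas phase for the (methoxycarbonyl)methyl member, -39.5 kcal/mol, and that for the cyclobutyl member, -39.4 kcal/mol, are about the same.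

The barriers can also be read at the level that supplied the geometries. There, the barrier in electronic energy above the separated molecules at B3LYP-D3(BJ)/def2-SVP in the gas phase for the cyclobutyl member, 14.1 kcal/mol, is higher than that for the (methoxycarbonyl)methyl member, 12.5 kcal/mol.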